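Seeing `C[C:6](=[O:1])/[CH:3]=[CH:5]/C(F)(F)F.C[C:4](c1ccco1)=[CH2:8]>>C[C:6]1=[CH:3][C@H:5](C(F)(F)F)[C@@:4](C)(c2ccco2)[CH2:8][O:1]1`, the forecaster reasoned that the two new bonds should be unequal.

The drawing itself fixes what has to change. C5-C4 and O1-C8 form, and a six-membered ring closes through O1, C6, C3, C5, C4 and C8. C3-C6 rises to a double bond, while C5-C3, C6-O1 and C4-C8 each drop to a single bond. As drawn, from left to right, this step is a hetero-Diels-Alder reaction of a heterodiene with an alkene. Partner A is `C[C:6](=[O:1])/[CH:3]=[CH:5]/C(F)(F)F`, which bears O1, C3, C5 and C6, and partner B is `[CH2:8]=[C:4](C)c1ccco1`, which bears C4 and C8. In partner A the chain O1, C6, C3, C5 carries double bonds at both ends, and C5 bears the trifluoromethyl group. In partner B, C4 bears a methyl group and the furan ring, and C8 is the methylene end of the alkene.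

The forecaster reasoned that the trifluoromethyl group and the carbonyl group would draw electron density out of partner A. It judged that the furan ring and the methyl group on C4 would make partner B a good donor. The forecaster expected C5-C4 to stay long because that bond would build a quaternary centre on C4 pressed against the trifluoromethyl group on C5. The forecaster expected O1-C8 to be the shorter bond because its carbon would be an unhindered methylene. The forecaster reasoned that the furan ring and the trifluoromethyl group would stabilize the charge separation at the transition state. That stabilization should keep the barrier in check despite the quaternary centre. The forecaster concluded that the transition state would lie central on the path.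

What does the path look like? In the calculation, along the path the bonds change in one stage. The optimised transition state has a C5-C4 distance of 2.26 Å at the transition state. The forecast of 2.50 Å for C5-C4 proved 0.24 Å too long. At the methylene end, the same structure has an O1-C8 distance of 1.92 Å. The forecast of 2.25 Å for O1-C8 proved 0.33 Å too long. The product end of the path has a C5-C4 distance of 1.56 Å at the product end of the path and an O1-C8 distance of 1.42 Å.

The next question is how far the new bonds have come. The bond orders are of Wiberg's kind, in the IAO basis and the charges are IAO charges, at B3LYP-D3(BJ)/def2-SVP. The bond order of C5-C4 at the transition state, 0.35, is smaller than that of O1-C8, 0.45. Within partner A, the same structure shows a C3-C6 bond order of 1.35 at the transition state, a C5-C3 bond order of 1.43 and a C6-O1 bond order of 1.41. In partner B it shows a C4-C8 bond order of 1.34. C5-C4 has made 37% of its change in bond order, and O1-C8 has made 47% of its change in bond order. The two forming bonds have made 42% of their change in bond order on average. The blind forecast that the transition state would be central holds: the transition state is central.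

Where do the charges sit along the way? The methylene carbon C8 runs from a charge of -0.32 e on C8 at the reactant end of the path to a charge of -0.13 e on C8 at the transition state. Its neighbour C4 runs from a charge of 0.02 e on C4 at the reactant end of the path to a charge of -0.02 e on C4 at the transition state. On partner A, O1 runs from a charge of -0.41 e on O1 at the reactant end of the path to a charge of -0.40 e on O1 at the transition state, and C5 runs from a charge of -0.14 e on C5 at the reactant end of the path to a charge of -0.14 e on C5 at the transition state.

The energies come next. The setting, unless another is named: enthalpy, ωB97M-V/def2-TZVP//B3LYP-D3(BJ)/def2-SVP, the gas phase, with a barrier measured from the separated molecules. How do the frontier orbitals of the two partners face each other? One pairing has the HOMO of partner B at -5.8 eV at B3LYP-D3(BJ)/def2-SVP and the LUMO of partner A at -2.4 eV at B3LYP-D3(BJ)/def2-SVP. The opposite pairing has the HOMO of partner A at -7.4 eV at B3LYP-D3(BJ)/def2-SVP and the LUMO of partner B at -0.8 eV at B3LYP-D3(BJ)/def2-SVP. The gap from the HOMO of partner A to the LUMO of partner B at B3LYP-D3(BJ)/def2-SVP, 6.6 eV, is larger than the gap from the HOMO of partner B to the LUMO of partner A at B3LYP-D3(BJ)/def2-SVP, 3.4 eV.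

What does the step deliver overall? The calculation assigns it a reaction energy of -25.3 kcal/mol at ωB97M-V/def2-TZVP//B3LYP-D3(BJ)/def2-SVP in the gas phase, in enthalpy, between the separate, relaxed molecules of the two sides. What does the transition state cost each partner? Each pays for its distortion, and the electronic distortion energy of partner B at B3LYP-D3(BJ)/def2-SVP in the gas phase, 17.4 kcal/mol, is smaller than that of partner A, 19.0 kcal/mol. Against this stands an electronic interaction energy of -14.8 kcal/mol between the two distorted partners at the transition state at B3LYP-D3(BJ)/def2-SVP in the gas phase.

How high is the climb from the separated molecules? The computed profile opens with a barrier of 21.5 kcal/mol at B3LYP-D3(BJ)/def2-SVP in the gas phase, in electronic energy, above the separated molecules. Next comes a barrier of 31.0 kcal/mol at ωB97M-V/def2-TZVP//B3LYP-D3(BJ)/def2-SVP in the gas phase, in enthalpy, above the separated molecules. The blind forecast of 24.0 kcal/mol for the barrier in enthalpy above the separated molecules at ωB97M-V/def2-TZVP//B3LYP-D3(BJ)/def2-SVP in the gas phase proved 7.0 kcal/mol too low.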